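A: Start with the structures as drawn. The amino member is `N[CH:2]([OH:6])[CH2:3]C[CH:9]=[O:1]`, and the hydrogen member is `C([CH:9]=[O:1])[CH2:3][CH2:2][OH:6]`. In both, C2 carries the hydroxyl group whose atoms are O6 and H6. An aldehyde, C9 with O1, closes the other end of the chain.

B: And the varied group sits directly on C2. Which bonds does that atom take part in?

A: C2-C3 breaks, and C2-O6 rises to a double bond. The varied group therefore stands on a reacting atom. Elsewhere, C3-C9 forms and closes a three-membered ring. O6-H6 breaks, O1-H6 forms, and C9-O1 drops to a single bond. The six reacting atoms form one ring at the transition state.

B: The fragment that leaves is `NC=O` in one case and `C=O` in the other. How high is each climb?

A: A convention comes before any energy: barriers are counted from the minimum at the reactant end of the path; unless something else is named they are given in electronic energy, in the gas phase, at ωB97M-V/def2-TZVP//B3LYP-D3(BJ)/def2-SVP. The calculation finds that going from the hydrogen member to the amino member lowers the barrier in electronic energy above the minimum at the reactant end of the path at ωB97M-V/def2-TZVP//B3LYP-D3(BJ)/def2-SVP in the gas phase by 12.5 kcal/mol, from 64.6 kcal/mol to 52.1 kcal/mol.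

B: Where does each step end?

A: According to the calculation, the reaction energy in electronic energy between the minima at the two ends of the path at ωB97M-V/def2-TZVP//B3LYP-D3(BJ)/def2-SVP in the gas phase for the hydrogen member, 33.2 kcal/mol, is higher than that for the amino member, 3.2 kcal/mol.

B: Now the transition states. How is the progress of a bond counted?

A: For that, the bond orders are of Wiberg's kind, in the IAO basis, at B3LYP-D3(BJ)/def2-SVP. By this count, the transition state is central in both members. For the two bonds between carbon atoms, the calculation finds that the two members are about the same in the share of its change in bond order that C3-C9 has made and the share of its change in bond order that C2-C3 has made, all at the transition state.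

B: Then the hydrogen transfer. How far has H6 left O6?

A: The calculation finds that the share of its change in bond order that O6-H6 has made at the transition state of the amino member, 35%, is smaller than that at the transition state of the hydrogen member, 55%. In distance, O6-H6 at the transition state of the amino member, 1.09 Å, is shorter than that bond at the transition state of the hydrogen member, 1.24 Å.

B: And its arrival at O1?

A: There the calculation gives that the share of its change in bond order that O1-H6 has made at the transition state of the hydrogen member, 54%, is larger than that at the transition state of the amino member, 35%, and O1-H6 at the transition state of the amino member, 1.35 Å, is longer than that bond at the transition state of the hydrogen member, 1.16 Å.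

B: How evenly do the bonds change within each member?

A: In the calculation, C3-C9, O1-H6, C2-C3 and O6-H6 are about equally far along at the transition state of the hydrogen member. For the other member, at the transition state of the amino member, C2-C3 is further along than O6-H6, and at the transition state of the amino member, O6-H6 and O1-H6 are about equally far along.

B: That leaves the bond at the substituted carbon. How long is C2-C3 at each transition state?

A: The calculation gives that C2-C3 at the transition state of the hydrogen member, 2.12 Å, is shorter than that bond at the transition state of the amino member, 2.21 Å.

B: Does that distance go along with the barrier in this pair?

A: In this pair the lower barrier in electronic energy above the minimum at the reactant end of the path at ωB97M-V/def2-TZVP//B3LYP-D3(BJ)/def2-SVP in the gas phase goes with the longer C2-C3 distance at the transition state.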